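`C[CH:8](C)[CH2:3][O:5][C:4](C(F)(F)F)=[O:7]`

The ring in which the bonds change has six atoms: H8, C8, C3, O5, C4 and O7. The reaction as drawn is `C[CH:8](C)[CH2:3][O:5][C:4](C(F)(F)F)=[O:7]>>C[C:8](C)=[CH2:3].FC(F)(F)[C:4](=[O:5])[OH:7]`.

As drawn, from left to right, this step is an ester pyrolysis (syn elimination of an acid from a carboxylic or carbonic ester).

What stands on each side? On the left stands one molecule, `CC(C)COC(=O)C(F)(F)F`, the isobutyl ester of trifluoroacetic acid. On the right stand two molecules: `C=C(C)C`, which is isobutene, an alkene with no oxygen atom, and `O=C(O)C(F)(F)F`, which is trifluoroacetic acid itself.

Which bonds are gone on the product side? Two bonds break. C3-O5 is the link between the isobutyl part and the acid part of the ester, and it breaks. C8-H8 breaks as well.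

Which bond is new? One bond forms, H8-O7, and it puts H8 on the oxygen atom that is the carbonyl oxygen of the ester.

What happens to the bonds that stay between the same atoms? C8-C3 rises to a double bond, the double bond of isobutene. O5-C4 rises to a double bond, and C4-O7 drops to a single bond. O5 is the carbonyl oxygen of the acid, and O7 is its hydroxyl oxygen.

What sits at the reacting atoms? C8 carries two methyl groups, and H8 is its one hydrogen. C3 is a methylene carbon. C4 carries the trifluoromethyl group.

In this class one molecule becomes two; a single level serves throughout, B3LYP-D3(BJ)/def2-SVP in the gas phase, for geometries and harmonic frequencies too; a reaction energy here is the product side's energy less the reactant side's, taken between the separate, relaxed molecules of the two sides; each species counts as an ideal gas at 1 atm, 298.15 K. For this step the calculation gives a reaction energy of 19.6 kcal/mol in electronic energy and of 4.3 kcal/mol in free energy: its correction is -15.3 kcal/mol. One molecule ends as two, so vibration has turned into free motion: the entropy term alone comes to -12.3 kcal/mol; the rest of the correction, -3.0 kcal/mol, is zero-point energy and thermal enthalpy. Over 8,144 computed steps of every class in which one molecule becomes two (up to 24 non-hydrogen atoms), the median correction is -15.1 kcal/mol, four in five from -17.1 kcal/mol to -13.3 kcal/mol; for a similar step of a class not counted here: take 15.1 kcal/mol off its electronic reaction energy; margin 2.0 kcal/mol. The margin is too narrow for some kinds of splitting, though, which take off about 18 kcal/mol. Narrowed to this class (226 counted steps) the median correction is -14.9 kcal/mol and four in five fall between -15.9 kcal/mol and -14.0 kcal/mol; this step lies inside that range. The finer rule puts the reaction energy in free energy of a further step of the class at its electronic reaction energy less 14.9 kcal/mol, margin 1.0 kcal/mol (how far that range reaches from its median); the margins told here describe the correction's spread, not the reaction energy's accuracy. On this step the coarser rule gives 4.5 kcal/mol against 4.3 kcal/mol computed: 0.2 kcal/mol apart, inside the coarser rule's margin of 2.0 kcal/mol. With the class known, 19.6 kcal/mol less 14.9 kcal/mol comes to 4.7 kcal/mol, which leaves 0.4 kcal/mol to the computed 4.3 kcal/mol, inside the class's margin of 1.0 kcal/mol; on this step the rule by the count of molecules is the closer of the two.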